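I begin with what is drawn: `[n:10]1[c:8](-c2ccc(C(Nc3nc(c4N=C(C(Nc4n3)(C)C)CO)O)=O)cc2)[n:4][n:5][c:7](C)[n:11]1.CO[CH:1]=[CH2:6]>>CC1(C(CO)=Nc2c(nc(NC(c3ccc(cc3)[C@@:8]34[N:4]=[N:5][C@:7]([C@@H:1](OC)[CH2:6]3)(C)[N:11]=[N:10]4)=O)nc2N1)O)C`. Read left to right, the step is a cycloaddition of an alkene to a tetrazine, as far as the bicycle that still holds nitrogen. I read the labels in the substrate. The tetrazine ring runs C8, N10, N11, C7, N5, N4 and back to C8. C7 carries a methyl group. C8 carries a benzene ring, and that ring bears an amide at the para position. Nothing in the fused part beyond the amide carries a label. In the methyl vinyl ether, C1 carries the methoxy group and C6 is the bare methylene end. I match the ends. C6 meets C8, so C8-C6 forms. C1 meets C7, so C7-C1 forms. C6-C1 becomes a single bond. N11-N10 becomes a double bond, and N4-N5 becomes double. In the product C7 and C8 are the bridgeheads. C7 is bonded to N11, N5, C1 and the methyl group. C8 is bonded to N10, N4, C6 and the benzene ring.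

Next I take a forecast made blind. The forecaster was given the drawings, the bonds that change, the method and the questions, and no number. The forecaster reasoned that the ring would act as the diene through C7 and C8. It expected the methyl vinyl ether to act as the dienophile. The forecaster reasoned that the oxygen would push electron density onto C6. C1 should take on partial cationic character. The forecaster argued that the aryl ring with its amide carbonyl would make C8 somewhat more electrophilic than C7. It pictured C8-C6 as the short contact at the transition state. It pictured C7-C1 as clearly longer there. On the barrier, the forecaster thought the methyl group would slightly deactivate the ring. It thought the aryl amide would give only modest activation. The forecaster reasoned that the bound partners would gain some attraction from their contact surfaces. It expected some of that binding to be given up as the ether moved over the tetrazine face. The forecaster concluded that this loss should count toward the barrier.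

Now I turn to the calculation. The origin of both geometries and energies is OrbMol v2 (a neural network potential). The potential imitates ωB97M-V with def2-TZVPD. Geometries and energies both include a correction from a small network taught on related steps at the potential's target DFT level. Values are gas-phase electronic energy, counted from the two partners' complex. I take the height now. The step has a barrier of 22.0 kcal/mol. The blind forecast of 16.0 kcal/mol for the barrier proved 6.0 kcal/mol too low. For the whole step I note a reaction energy of -10.2 kcal/mol, between the path's two minima. The start is one located arrangement of the partners, in one conformer, which need not be the lowest.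

How far have the bonds changed at the saddle point? GFN2-xTB gave charges and Wiberg bond orders. The new contacts show C8-C6 with a bond order of 0.40 at the transition state and C7-C1 with a bond order of 0.25. The alkene bond appears as C6-C1 with a bond order of 1.44. The ring bonds at C8 give N10-C8 with a bond order of 1.18 and C8-N4 with a bond order of 1.19. At C7 I find C7-N11 with a bond order of 1.24 and C7-N5 with a bond order of 1.24. The nitrogen pairs give N11-N10 with a bond order of 1.56 and N4-N5 with a bond order of 1.54.

Now the lengths of the new bonds. The saddle point shows C8-C6 at 2.01 Å. The guess of 2.05 Å for C8-C6 came out 0.04 Å too long. The product has a C8-C6 distance of 1.55 Å in the path's last minimum. On the other side of the ring, the product has C7-C1 measuring 1.56 Å at the path's end. The saddle point shows a C7-C1 distance of 2.20 Å. The guess of 2.42 Å for C7-C1 ended up 0.22 Å too long.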